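What bonds change in the step `C=[C:1]=[C:8]([C-:9]=[NH2+:4])[C:6](C)=O>>C=[C:1]=[C:8]=[C:9]([C:6](C)=O)[NH2:4]`, and how high is its barrier? As drawn, C8 is the inner end of an allene unit: it is double-bonded to C1, and C1 is double-bonded to a methylene end. C8 also carries two groups, the acetyl group through its carbonyl carbon C6 and the one-carbon unit C9. C6 bears a methyl group and a carbonyl oxygen. C9 bears a formal negative charge and no hydrogen, and it is double-bonded to N4, which bears a formal positive charge and two hydrogens. In this step, as in every member of its class, a carbon-carbon bond forms, a carbon-carbon bond breaks, a carbon-carbon single bond becomes a double bond and a carbon-nitrogen double bond becomes a single bond; the members are steps that start from one molecule, all from a public data set and recomputed here. Of a structure only the changing bonds, and which of them have an atom in common, decide on membership; 10 non-hydrogen atoms is the largest member's size. The reactant is one open-chain molecule, and the acetyl group shifts from C8 to the neighbouring C9. C6-C8 breaks and C6-C9 forms in the same step. C9-N4 drops to a single bond, and C9-C8 rises to a double bond. At the saddle point C6, C8 and C9 form a ring of three atoms, with C1 and N4 outside it. The product `C=[C:1]=[C:8]=[C:9]([NH2:4])[C:6](C)=O` is neutral at every atom, with three consecutive double bonds along its four-carbon chain, and C9 now bears the amino group and the acetyl group. The geometries come from B3LYP-D3(BJ)/def2-SVP; the barriers, electronic energies in the gas phase, count from the minimum at the reactant end of the path. The barrier of this step: 34.1 kcal/mol at M06-2X/def2-TZVP; 36.5 kcal/mol at ωB97M-V/def2-TZVP; the move, +2.4 kcal/mol. In its class, 137 steps computed alike, the same change comes to +2.1 kcal/mol in the median and to between +1.2 kcal/mol and +2.8 kcal/mol in eight of ten: this step lies inside that span. Take the barrier at M06-2X/def2-TZVP of a next step computed alike and add the median of its class; the barrier at ωB97M-V/def2-TZVP should lie within 0.9 kcal/mol of that: eight of ten or more of the counted steps lay inside. If nothing is added, this step's barrier at M06-2X/def2-TZVP is 2.4 kcal/mol off the one at ωB97M-V/def2-TZVP; adding the median gives 36.2 kcal/mol and leaves 0.3 kcal/mol: within the allowance. This step is one of the 137 steps counted.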